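Start with what you can read off `N[NH:5][CH2:3]CCO>>N/[N:5]=[CH:3]/CCO.[H][H]`: on N5 sit an amino group, H5 and C3, and on C3 sit H3, a second hydrogen and a two-carbon chain that ends in a hydroxyl group. The class of this step gathers steps that start from one molecule, drawn from two public data sets and recomputed at one level, in each of which, as here, a hydrogen-hydrogen bond forms, a carbon-hydrogen bond breaks, a hydrogen-nitrogen bond breaks and a carbon-nitrogen single bond becomes a double bond. In the steps of one class the same bonds change and the same ones share an atom; the members have at most 8 non-hydrogen atoms.

What is the reactant, as you see it drawn? It is one neutral molecule, a hydrazine, `N[NH:5][CH2:3]CCO`, in which N5 and C3 are neighbours. Which hydrogens are involved? You need one from each of those neighbours: C3-H3 breaks and N5-H5 breaks. Where do these two hydrogens end up? On each other: H3-H5 forms, and the small product is dihydrogen, `[H][H]`. At the saddle point the reacting atoms form a ring of four atoms: C3, H3, H5 and N5. And the other product? It is a hydrazone, `N/[N:5]=[CH:3]/CCO`, and what is new in it is one bond: C3-N5 rises to a double bond. C3 now bears one hydrogen and the chain, while N5 bears the amino group and no hydrogen.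

B3LYP-D3(BJ)/def2-SVP, gas phase, for energies, geometries and harmonic frequencies alike; in this class one molecule passes through the saddle point, and both barriers count from the minimum at the reactant end of the path. At absolute zero the vibrations still hold energy, the zero-point energy; its change up to the saddle point corrects the electronic barrier. This step's barrier is 98.1 kcal/mol in electronic energy and 91.4 kcal/mol with zero-point energy: a correction of -6.7 kcal/mol. Four in five of 50 counted steps of the class show a correction from -8.1 kcal/mol to -6.3 kcal/mol, median -6.8 kcal/mol; this step's correction lies inside that range. To estimate a further step of this class, take 6.8 kcal/mol off its electronic barrier and expect to be within 1.3 kcal/mol, as for at least four in five counted steps. Here: 91.3 kcal/mol with the median correction, 91.4 kcal/mol by the calculation: 0.1 kcal/mol apart, inside the margin.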